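What barrier does the step `CC(=O)Oc1cc[c:9]([N:8]=[N+:2]=[N-:7])[n:6]c1>>CC(=O)Oc1cc[c:9]2[n:8][n:2][n:7][n:6]2c1` have, and what does its transition state look like?

The forecaster pictured the open azide chain folding back onto the pyridine ring, with the ring nitrogen N6 using its lone pair to attack the terminal azide nitrogen N7. As drawn, the chain N8, N2, N7 hangs on C9, and C9 is bonded to N6. In the product, N7 is bonded to N2 and N6, and N8 is bonded to C9 and N2. The product as drawn carries a five-membered ring fused to the six-membered pyridine ring. One bond forms, N6-N7, and none breaks. The ester group stands on the ring carbon para to C9.

The forecaster reasoned that the link between C9 and N6 should pre-organize the chain for closure. It argued that the azide would still have to rotate out of its extended arrangement so that N7 would point toward N6. It expected the linear azide unit to bend as N7 took on its new partner. The forecaster judged that this bending and the lost stabilization of the azide should be the main costs of the barrier, and that the new tetrazole ring should pay for them in the product. It thought that the ester group should reduce the lone-pair availability on N6 and push the barrier up slightly. The forecaster expected the new bond to be partly formed at the transition state, with the azide already bent. It reasoned that the tetrazole ring would not yet have its stabilization there, so the transition state should sit centrally between the open and closed forms.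

The step drawn here, read from left to right, is an azide-tetrazole ring closure.

The height of the climb is the next question. What follows is free energy (harmonic, 1 atm) at ωB97X-D/def2-TZVP on geometries from B3LYP-D3(BJ)/def2-SVP in the gas phase wherever nothing else is named, with each barrier counted from the reactant at its lowest located minimum. The calculation gives a barrier in free energy (harmonic, 1 atm) above the reactant at its lowest located minimum at ωB97X-D/def2-TZVP//B3LYP-D3(BJ)/def2-SVP in the gas phase that comes to 23.2 kcal/mol. The blind forecast of 23.0 kcal/mol for the barrier in free energy (harmonic, 1 atm) above the reactant at its lowest located minimum at ωB97X-D/def2-TZVP//B3LYP-D3(BJ)/def2-SVP in the gas phase was 0.2 kcal/mol too low, which counts as a hit. The balance of the step comes out as a 0.3 kcal/mol reaction energy in free energy (harmonic, 1 atm) between the separate, relaxed molecules of the two sides at ωB97X-D/def2-TZVP//B3LYP-D3(BJ)/def2-SVP in the gas phase.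

Now the path itself. The path runs in one stage, through a saddle point with a single imaginary frequency of 269i cm-1. The new ring bond is next: the path reaches an N6-N7 distance of 1.35 Å at the product end of the path, and the optimised saddle point has an N6-N7 distance of 1.98 Å at the transition state. The forecast of 2.00 Å for N6-N7 was 0.02 Å too long, which counts as a hit.

The look of the transition state remains. By bond order is meant the Wiberg bond order in the IAO basis, by charge the IAO charge, at B3LYP-D3(BJ)/def2-SVP. The path opens with a charge of -0.30 e on N6 at the reactant end of the path, and the saddle point has a charge of -0.17 e on N6 at the transition state. The other atom of the new bond starts from a charge of -0.13 e on N7 at the reactant end of the path and stands at a charge of -0.07 e on N7 at the transition state. The computed saddle point carries a bond order of 0.45 for N6-N7, a bond order of 1.18 for C9-N8 and a bond order of 2.09 for N2-N7. N6-N7 has made 37% of its change in bond order. The blind forecast that the transition state would be central does not hold: the saddle point is early.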